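`C[C:4](=O)[O:5]/[CH:9]=[CH:2]\[CH:7]=[N:3]\c1ccoc1>>C[C:4](=O)[N:3](c1ccoc1)/[CH:7]=[CH:2]\[CH:9]=[O:5]`

`C[C:4](=O)[O:5]/[CH:9]=[CH:2]\[CH:7]=[N:3]\c1cccc(Cl)c1>>C[C:4](=O)[N:3](c1cccc(Cl)c1)/[CH:7]=[CH:2]\[CH:9]=[O:5]`

The pair shown is made of two reactions of a single class: from left to right as drawn, a 1,5-shift of an acyl group from oxygen to nitrogen each time.

Same in both: an acetyl group and a five-atom chain running O5, C9, C2, C7, N3. Left-hand side of each reaction: C4, the acetyl carbonyl carbon, is bonded to O5, O5 to C9, C9 doubly to C2, C2 singly to C7, and C7 doubly to N3. One end of the chain is thus an enol ester oxygen and the other an imine nitrogen. Right-hand side: C4 is bonded to N3, now an amide nitrogen, and C9 with O5 is an aldehyde group. New on the right is N3-C4; gone is O5-C4. Along the chain, C9-O5 rises to a double bond, C7-C2 rises to a double bond, C2-C9 drops to a single bond, and N3-C7 drops to a single bond.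

The one group changed is the ring on N3. On both sides of each reaction it stands directly on N3, an atom whose bonds change, joined through a ring carbon. The 3-furyl member has a five-membered ring there, with one oxygen in it and one ring carbon between that oxygen and the attachment carbon. The 3-chlorophenyl member has a six-membered carbon ring, with one ring carbon between the attachment carbon and the carbon bearing the chlorine. That chlorine sits further off, away from the atoms whose bonds change.

The same structures, those optimised in the gas phase, are used in both media; lower means further towards the negative; at 1.0 kcal/mol or less apart, two reaction energies are too close to call; only the medium changes; the reaction energies stay electronic and at B3LYP-D3(BJ)/def2-SVP; either member's reaction energy is a difference between the reactant and the product, each at its lowest located minimum: right-hand side less left-hand side.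

In the gas phase the reaction energy of the 3-furyl member is -5.2 kcal/mol and that of the 3-chlorophenyl member -1.5 kcal/mol, so that the 3-furyl member lies 3.7 kcal/mol lower.

The reaction energies in a conductor-like polarizable continuum model of acetonitrile are -7.8 kcal/mol (the 3-furyl member) and -5.6 kcal/mol (the 3-chlorophenyl member); the 3-furyl member's reaction energy is the lower of the two, by 2.2 kcal/mol.

On paper, the 3-chlorophenyl member's reaction forwards and the 3-furyl member's backwards add up to an exchange, whose energy is the 3-chlorophenyl member's reaction energy less the 3-furyl member's.

The 3-furyl member's reaction energy shifts by -2.6 kcal/mol between the gas phase and the conductor-like model of acetonitrile; the 3-chlorophenyl member's shifts by -4.1 kcal/mol; the difference was +3.7 kcal/mol and becomes +2.2 kcal/mol: a change of 1.5 kcal/mol.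

From 147 reactions of this class 168 pairs were formed and counted: the median sizes are 2.0 kcal/mol for the shift of a reaction energy and 1.1 kcal/mol for the change of a difference; in eight pairs out of ten the change stays at 2.2 kcal/mol or less; for the 107 pairs that can be ranked in the gas phase, the ranking in the conductor-like model of acetonitrile is the same in 82, reversed in 2 and too close to call in 23; this pair was itself counted.

In the case of one more pair from this class, take the difference in the conductor-like model of acetonitrile to be its value in the gas phase: within 2.2 kcal/mol of that value eight times out of ten; of the 107 ranked pairs the ranking survives in 82; the 1.1 kcal/mol of a difference compares with 2.0 kcal/mol for a reaction energy on its own: larger, though not double; the accuracy of the continuum model is not what these counts test.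

This pair: a change of 1.5 kcal/mol in the difference, within the 2.2 kcal/mol that covers eight pairs in ten; the ranking is the same both times: the 3-furyl member lies lower in the gas phase and in the conductor-like model of acetonitrile.

How often such an estimate holds was counted on some computed cases of the class; for further cases it may hold less often.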